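Let us start at the reactant end of the path, with each bond as it is drawn on the left of this scheme, and read the labels together: `[CH2:2]=[N+:6]=[N-:7].C[C:8]#[C:4]c1cccc(C#N)c1>>C[C:8]1=[C:4](c2cccc(C#N)c2)[N:7]=[N:6][CH2:2]1`. The step drawn here, read from left to right, is a 1,3-dipolar cycloaddition of a diazo compound to an alkyne.

On the left you have two molecules. In the diazo compound `[CH2:2]=[N+:6]=[N-:7]`, C2 is the methylene end; it is joined to N6, and N6 is joined to the terminal nitrogen N7. N6 carries the formal plus charge and N7 the formal minus charge. In the alkyne `C[C:8]#[C:4]c1cccc(C#N)c1`, the triple bond C8-C4 joins C8, which bears a methyl group, to C4, which bears a benzene ring, and that ring carries a cyano group.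

Now look at the right-hand side. The drawn product `C[C:8]1=[C:4](c2cccc(C#N)c2)[N:7]=[N:6][CH2:2]1` holds a ring of five atoms. Go round it and you meet C2, N6, N7, C4 and C8. Compare the two sides and you can read off what has to happen: two bonds form, C2-C8 and N7-C4. C2-N6 drops to a single bond, and C8-C4 goes from a triple to a double bond. The methyl group, the benzene ring and the cyano group are drawn alike on both sides.

You need two conventions for the walk along the path. The setting, unless another is named: electronic energy, B3LYP-D3(BJ)/def2-SVP, the gas phase, with a barrier measured from the complex of the two partners. The bond orders are of Wiberg's kind, in the IAO basis.

Where does the transition state lie? The transition state is reached at 28% of the stretch of the path in which the bonds change. Keep your eye on C2-C8 and N7-C4 there: once 28% of the stretch of the path in which the bonds change lies behind, the electronic energy at B3LYP-D3(BJ)/def2-SVP in the gas phase has come to 19.6 kcal/mol above the complex of the two partners; C2-C8 measures 2.16 Å (bond order 0.34), N7-C4 measures 2.48 Å (0.19).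

How high is this point, counted as a barrier? The calculation has a barrier that comes to 19.6 kcal/mol above the complex of the two partners, in electronic energy at B3LYP-D3(BJ)/def2-SVP in the gas phase. Beside it stands a barrier that comes to 21.8 kcal/mol above the complex of the two partners, in electronic energy at ωB97M-V/def2-TZVP//B3LYP-D3(BJ)/def2-SVP in the gas phase.

And how far along is the transition state, judged by the bond orders? At the transition state the two forming bonds stand, on average, at 26% of their change in bond order; under 40% counts as early and over 60% as late, so it is early; the per cent of the stretch measures something else, the place on the way. Which of the two new bonds has come further at that point? At the transition state, N7-C4 is less advanced than C2-C8.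

Now widen the view from the saddle point to the whole stretch. Do C2-C8 and N7-C4 change together or one after the other? Along the path N7-C4 lags behind C2-C8. Put in figures, C2-C8 is half changed at 37% of the stretch of the path in which the bonds change, and N7-C4 is half changed at 61% of that stretch. The path runs in one stage.

Look again at C2-C8 and N7-C4: once 99% of the stretch of the path in which the bonds change lies behind, the electronic energy at B3LYP-D3(BJ)/def2-SVP in the gas phase has come to 32.8 kcal/mol below the complex of the two partners; C2-C8 measures 1.51 Å (bond order 1.00), N7-C4 measures 1.55 Å (0.98).

At 99% of that stretch the path is not yet at its end: the energy there lies 15.4 kcal/mol above the minimum at the product end of the path. The calculation arrives at a -48.2 kcal/mol reaction energy between the minima at the two ends of the path, in electronic energy at B3LYP-D3(BJ)/def2-SVP in the gas phase.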